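The alpha-oxoketene `[O:7]=[C:1]=[CH:5][C:8](=[O:6])c1cccc(F)c1` has its ketene carbon C1 doubly bonded to O7 and to C5. C5 bears one hydrogen and is joined to the carbonyl carbon C8. C8 holds the carbonyl oxygen O6 and a phenyl ring with one fluorine atom in the meta position. The ketone `C[C:3](=[O:10])C(F)(F)F` has a carbonyl carbon C3 that bears a methyl group and a trifluoromethyl group, and its carbonyl oxygen is O10. In the first molecule, O6, C8, C5 and C1 form a chain of four atoms; in the second, C3 and O10 form a pair. The two molecules combine as drawn: `Fc1cccc([C:8]([CH:5]=[C:1]=[O:7])=[O:6])c1.C[C:3](C(F)(F)F)=[O:10]>>C[C@:3]1(C(F)(F)F)[O:6][C:8](c2cccc(F)c2)=[CH:5][C:1](=[O:7])[O:10]1`. As drawn, from left to right, this step is a [4+2] cycloaddition of an alpha-oxoketene with a carbonyl compound to a 1,3-dioxin-4-one.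

Reading the two sides against each other, O6-C3 forms and C1-O10 forms. C8-C5 rises to a double bond, while O6-C8, C5-C1 and C3-O10 each drop to a single bond. O7 stands as a carbonyl oxygen on C1 in the drawn product. That product holds a six-membered ring with two oxygen atoms. Walking round the ring from C3 gives O6, C8, C5, C1 and O10, and then C3 again. C3 ends up with four different neighbours.

The drawing leaves the path itself open. The level is B3LYP-D3(BJ)/def2-SVP in the gas phase and the energies are given in electronic energy, unless something else is named; a barrier is counted from the complex of the two partners. By bond order is meant the Wiberg bond order in the IAO basis, by charge the IAO charge. The path runs in one stage. The atom pairs to watch are O6 with C3 and C1 with O10. 26% into the stretch of the path in which the bonds change, the electronic energy at B3LYP-D3(BJ)/def2-SVP in the gas phase stands at 4.3 kcal/mol above the complex of the two partners; O6-C3 is 2.19 Å long (bond order 0.13), C1-O10 is 2.26 Å long (0.11).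

Where does the transition state lie? The transition state lies at 45% of the stretch of the path in which the bonds change. How far have the bond changes come there? Judged by how far the bond changes have come, the transition state is early. How high does the transition state stand? The calculation puts it at a barrier of 5.2 kcal/mol in electronic energy above the complex of the two partners at B3LYP-D3(BJ)/def2-SVP in the gas phase. Beside it stands a barrier of 9.0 kcal/mol in electronic energy above the complex of the two partners at ωB97M-V/def2-TZVP//B3LYP-D3(BJ)/def2-SVP in the gas phase.

Which of the two new bonds has come further at the transition state? At the transition state, O6-C3 and C1-O10 are about equally far along. Do O6-C3 and C1-O10 change together or one after the other? Along the path O6-C3 and C1-O10 change together. Where does each new bond reach half of its change? O6-C3 reaches half of its change at 66% of the stretch of the path in which the bonds change, and C1-O10 reaches half of its change at 66% of that stretch.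

The bonds to read once more are O6-C3 and C1-O10. 99% into the stretch of the path in which the bonds change, the electronic energy at B3LYP-D3(BJ)/def2-SVP in the gas phase stands at 17.4 kcal/mol below the complex of the two partners; O6-C3 is 1.47 Å long (bond order 0.87), C1-O10 is 1.43 Å long (0.90). The point at 99% of that stretch is not the path's end: its energy stands 6.3 kcal/mol above the minimum at the product end of the path. The calculation gives a reaction energy in electronic energy between the minima at the two ends of the path at B3LYP-D3(BJ)/def2-SVP in the gas phase that comes to -23.7 kcal/mol.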